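The question is what happens along the step `CCc1cc[c:7]([O:6][C:9](SC)=[S:8])cc1>>CCc1cc[c:7]([S:8][C:9](SC)=[O:6])cc1`, and how high its barrier is.

C7-S8 has to form and C7-O6 has to break. The step drawn here, read from left to right, is a 1,3 shift of an aryl group from oxygen to sulfur in O-aryl thiono compounds. C7 is the ring carbon that carries O6, and the ethyl group stands para to it on the benzene ring. O6 links C7 to C9, and C9 carries S8 by a double bond and the methylthio group by a single bond. In the drawn product, S8 sits on C7 and O6 is the doubly bound atom on C9. Neither the methylthio group nor the ethyl group changes its bonds as drawn. The drawing also alters the links around C9: O6-C9 rises to a double bond and C9-S8 drops to a single bond. S8 and O6 stay on C9 on both sides of the arrow, and C7 is the atom that changes partner. Four things are open. How long are the two reacting bonds at the saddle point? How far has each one changed there? Where does charge go? How high is the climb?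

The carbon-oxygen bond starts from a C7-O6 distance of 1.40 Å at the reactant end of the path, and the carbon-sulfur bond ends at a C7-S8 distance of 1.78 Å at the product end of the path. The optimised transition state has C7-S8 at 2.33 Å and C7-O6 at 1.88 Å at the transition state.

By bond order is meant the Wiberg bond order in the IAO basis, by charge the IAO charge. How far has each bond come? The saddle point shows a bond order of 0.51 for C7-S8 at the transition state and a bond order of 0.41 for C7-O6. Around C9, the calculation finds a bond order of 1.43 for O6-C9 and a bond order of 1.33 for C9-S8. Measured as progress, C7-S8 has made 50% of its change in bond order, and C7-O6 has made 56% of its change in bond order. The two forming and breaking bonds have made 53% of their change in bond order on average, and the transition state is central. Along the path the bonds change in one stage.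

Which way does charge move on the way to the saddle point? The calculation places O6 with a charge of -0.29 e at the reactant end of the path and O6 with a charge of -0.38 e at the transition state. For the incoming sulfur it has S8 with a charge of -0.15 e at the reactant end of the path and S8 with a charge of -0.06 e at the transition state. The migrating carbon shows C7 with a charge of 0.19 e at the reactant end of the path and C7 with a charge of 0.16 e at the transition state.

What motion carries the system across the saddle point? The structure has a single imaginary frequency of 566i cm-1. In that motion, C7-S8 makes up 26% of the stretching of the two forming and breaking bonds in the imaginary mode, and C7-O6 makes up 74% of the stretching of the two forming and breaking bonds in the imaginary mode.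

How high is the climb to this structure? Unless something else is named, an energy here is an enthalpy at B3LYP-D3(BJ)/def2-SVP in the gas phase and a barrier is counted from the minimum at the reactant end of the path. The calculation gives a barrier that comes to 39.2 kcal/mol in enthalpy above the minimum at the reactant end of the path at B3LYP-D3(BJ)/def2-SVP in the gas phase. Where does the step end? The computed profile closes with a reaction energy that comes to -13.6 kcal/mol in enthalpy between the minima at the two ends of the path at B3LYP-D3(BJ)/def2-SVP in the gas phase.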